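`C[C:1](=[O:4])/[C:3](c1ccoc1)=[C:6](/C)[CH3:9]`

Student: I keep seeing several numbers for this hydrogen shift, so which one is "the barrier"?

Tutor: Begin with the bonds that have to change: H9-O4 has to form and H9-C9 has to break, in the reaction as drawn, `C[C:1](=[O:4])/[C:3](c1ccoc1)=[C:6](/C)[CH3:9]>>C/[C:1]([OH:4])=[C:3](\c1ccoc1)[C:6](C)=[CH2:9]`. As drawn, from left to right, this step is a [1,5] sigmatropic shift of hydrogen from a methyl group, cis to the carbonyl group, to the oxygen of an enone or enal, giving a dienol.

Read the drawing from left to right. C1 carries O4 as its carbonyl oxygen and is joined to C3, which bears the furan ring. C3 is double-bonded to C6, and C6 holds C9, the methyl carbon that gives up H9. C9-C6 rises to a double bond, and so does C3-C1. C6-C3 drops to a single bond, and so does C1-O4.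

Now the open questions. How high is the saddle point between the two ends? How far does that height move with the kind of energy, how far with the level of theory, and how far with a solvent model? Where does the step end?

We need a convention before any figure: unless something else is named, an energy here is an electronic energy at ωB97M-V/def2-TZVP on geometries from B3LYP-D3(BJ)/def2-SVP in the gas phase and a barrier is counted from the reactant at its lowest located minimum. On that convention, the calculation gives a barrier of 29.8 kcal/mol in electronic energy above the reactant at its lowest located minimum at ωB97M-V/def2-TZVP//B3LYP-D3(BJ)/def2-SVP in the gas phase.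

Now walk through the kinds of energy for this same saddle point. With zero-point energy included, the step has a barrier of 27.0 kcal/mol in electronic energy with zero-point energy above the reactant at its lowest located minimum at ωB97M-V/def2-TZVP//B3LYP-D3(BJ)/def2-SVP in the gas phase. Enthalpy comes next, with a barrier of 26.5 kcal/mol in enthalpy above the reactant at its lowest located minimum at ωB97M-V/def2-TZVP//B3LYP-D3(BJ)/def2-SVP in the gas phase.

The quantity that enters a rate constant comes next: it is the cost of reaching the saddle point once thermal motion at a chosen temperature is counted in.

The harmonic treatment gives a barrier of 27.9 kcal/mol in free energy (harmonic, 1 atm) above the reactant at its lowest located minimum at ωB97M-V/def2-TZVP//B3LYP-D3(BJ)/def2-SVP in the gas phase. Switching the standard state brings us to a barrier of 27.9 kcal/mol in free energy (harmonic, 1 M) above the reactant at its lowest located minimum at ωB97M-V/def2-TZVP//B3LYP-D3(BJ)/def2-SVP in the gas phase. Then the low modes get their own treatment, which gives a barrier of 27.5 kcal/mol in free energy (low modes after Grimme, 1 atm) above the reactant at its lowest located minimum at ωB97M-V/def2-TZVP//B3LYP-D3(BJ)/def2-SVP in the gas phase. Switching the standard state once again, we reach a barrier of 27.5 kcal/mol in free energy (low modes after Grimme, 1 M) above the reactant at its lowest located minimum at ωB97M-V/def2-TZVP//B3LYP-D3(BJ)/def2-SVP in the gas phase.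

Next, hold the structures still and change the method. Level after level on the same structures (the saddle point and the minima on both sides, from B3LYP-D3(BJ)/def2-SVP), the barrier in electronic energy above the reactant at its lowest located minimum in the gas phase reads 26.8 kcal/mol at B3LYP-D3(BJ)/def2-SVP, 25.1 kcal/mol at PBE0-D3(BJ)/def2-SVP, 25.7 kcal/mol at PBE0-D3(BJ)/def2-TZVP, 29.8 kcal/mol at ωB97X-D/def2-TZVP and 29.8 kcal/mol at ωB97M-V/def2-TZVP. Taking the methods one at a time, set against B3LYP-D3(BJ)/def2-SVP, PBE0-D3(BJ)/def2-SVP//B3LYP-D3(BJ)/def2-SVP lowers the barrier, counted from the reactant at its lowest located minimum, by 1.7 kcal/mol; both barriers are in electronic energy in the gas phase. With the bigger basis of that same functional, set against B3LYP-D3(BJ)/def2-SVP, PBE0-D3(BJ)/def2-TZVP//B3LYP-D3(BJ)/def2-SVP lowers the barrier, counted from the reactant at its lowest located minimum, by 1.1 kcal/mol; both barriers are in electronic energy in the gas phase. For the remaining comparison, set against B3LYP-D3(BJ)/def2-SVP, ωB97X-D/def2-TZVP//B3LYP-D3(BJ)/def2-SVP raises the barrier, counted from the reactant at its lowest located minimum, by 3.0 kcal/mol; both barriers are in electronic energy in the gas phase.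

Solvent models are the last setting to try. To begin, the barrier, counted from the reactant at its lowest located minimum, moves by 0.9 kcal/mol on the way from the gas phase into a conductor-like polarizable continuum model of acetonitrile, at B3LYP-D3(BJ)/def2-SVP, in electronic energy: the two values count as about the same. Keeping that solvent and changing the model, the barrier, counted from the reactant at its lowest located minimum, moves by 0.7 kcal/mol on the way from the gas phase into the SMD (solvation model based on density) continuum model of acetonitrile, at B3LYP-D3(BJ)/def2-SVP, in electronic energy: the two values count as about the same. Turning to the other solvent, the barrier, counted from the reactant at its lowest located minimum, moves by 0.5 kcal/mol on the way from the gas phase into a conductor-like polarizable continuum model of toluene, at B3LYP-D3(BJ)/def2-SVP, in electronic energy: the two values count as about the same. With its second model, the barrier, counted from the reactant at its lowest located minimum, moves by 0.5 kcal/mol on the way from the gas phase into the SMD (solvation model based on density) continuum model of toluene, at B3LYP-D3(BJ)/def2-SVP, in electronic energy: the two values count as about the same.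

And where does the step lead, once H9 has reached O4? The path ends with a 9.3 kcal/mol reaction energy in electronic energy between the minima at the two ends of the path at ωB97M-V/def2-TZVP//B3LYP-D3(BJ)/def2-SVP in the gas phase. The smaller basis gives a 10.2 kcal/mol reaction energy in electronic energy between the minima at the two ends of the path at B3LYP-D3(BJ)/def2-SVP in the gas phase.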